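In `c1c[c:5]([N+:8]#[C-:9])co1>>c1c[c:5]([C:9]#[N:8])co1` the bonds to be made and broken are two: C5-C9 forms and C5-N8 breaks.

As drawn, from left to right, this step is a rearrangement of an isocyanide to a nitrile.

What is the reactant? It is a furan, a five-membered ring of four carbons and one oxygen, and one of those carbons bears a two-atom group in place of a hydrogen. The other three ring carbons carry one hydrogen each.

Which ring atom carries the group? C5 does. It is not bonded to the ring oxygen: one ring carbon stands between them on one side and two on the other. Both ring neighbours of C5 carry a hydrogen, and one of them is bonded to the ring oxygen as well. No other substituent stands on the ring.

How is the group attached? Through nitrogen. N8 is bonded to C5 and, by a triple bond, to C9, and C9 is bonded to nothing else. As drawn, N8 has a formal positive charge and C9 a formal negative one, and the molecule as a whole is neutral.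

What is the product? It is the same ring with the same three hydrogens, and the same ring carbon now bears a cyano group. C5 is bonded to C9, C9 by a triple bond to N8, and N8 to nothing else. Neither atom carries a formal charge here.

What changes within the group? As drawn, its two atoms keep their triple bond and exchange places: the end atom is C9 in the reactant and N8 in the product. C5 stays bonded to three atoms on both sides, its two ring neighbours and one atom of the group.

Does the ring take part in the bond changes? No ring bond is made or broken, and no bond to hydrogen either. Reactant and product hold the same atoms, so one molecule goes over into one molecule, and nothing joins or leaves.

Counted from the minimum at the reactant end of the path, the energies are electronic, at B3LYP-D3(BJ)/def2-SVP in the gas phase; how far a bond has come is measured by the share made of its change in Wiberg bond order from end to end of the path. 41.6 kcal/mol up to the saddle point, -21.5 kcal/mol from end to end of the path. The saddle point has C5-C9 at 1.59 Å (bond order 0.75) and C5-N8 at 1.78 Å (bond order 0.44). There the two forming and breaking bonds have come 64% of their way on the mean; in its class, 195 steps computed alike, the median is 61% and eight of ten lie between 53% and 62%: this step lies over the upper end of that span. Beside two other classes computed alike, from the most downhill on, each with its median reaction energy and the median of how far the bonds have come at its saddle points: 158 steps of the kind a 1,3-dipolar cycloaddition of an azimine to an alkyne: -51.5 kcal/mol, 30%; this step's own class, 195 steps: -19.3 kcal/mol, 61%; 90 steps of the kind a retro-Diels-Alder loss of an alkyne from a 7-oxanorbornadiene to a furan: +11.2 kcal/mol, 60%. On a next step of this step's class allow for 8 points to either side of the class's median: eight of ten or more of its steps lie within that.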